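Put yourself beside a forecaster who sees only the drawn structures of `O=[CH:5][NH:2][CH3:6]>>[NH:2]=[CH2:6].O=[CH2:5]`. Its first thought on seeing them was of shape: the forecaster reasoned that a hydrogen handed over one intervening atom would force the reacting atoms into a small cyclic arrangement. What would that do to the barrier? The forecaster expected such a hydrogen shift to be costly in itself. It reasoned further that the amide delocalisation of the reactant would have to be given up as N2-C5 breaks, and that this would add to the cost. On both grounds the forecaster expected a very high barrier.

And the look of the transition state? The forecaster argued that a costly cyclic transfer toward two small unsaturated products should put the transition state close to those products, and it guessed a late one. From that the forecaster inferred that N2-C5 should be strongly stretched there. It also thought that H6 should be well detached from C6, with C6-H6 clearly stretched.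

Before any number, read the structures for yourself. The reactant is `O=[CH:5][NH:2][CH3:6]`. H6 sits on the methyl carbon C6, C6 is bonded to N2, and N2 is bonded to the formyl carbon C5. In the products, `[NH:2]=[CH2:6]` and `O=[CH2:5]`, the former H6 is found on C5. So C5-H6 forms, C6-H6 breaks, N2-C5 breaks, and C6-N2 rises to a double bond. The reacting atoms C6, N2, C5 and H6 form a ring of four atoms at the transition state.

Bond orders (Wiberg, IAO basis) and IAO charges are ours, at B3LYP-D3(BJ)/def2-SVP on the geometries of the data set of Grambow, Pattanaik and Green, as is any energy named at that level. The saddle point and the energies at B97-D3/def2-mSVP are that set's own: electronic energies in the gas phase, each side as the set optimised it, the molecules of a side together as one complex. The set checked that the motion of the imaginary mode fits the bonds that change, and it reports no path followed down from the saddle point.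

Take the carbon-hydrogen bond that breaks. The optimised reactant has C6-H6 measuring 1.10 Å in the reactant, and the saddle point has C6-H6 measuring 1.58 Å at the transition state. On that distance, the forecast of 1.45 Å for C6-H6 is 0.13 Å shorter than the calculated value and counts as a hit.

What about the amide bond? You find N2-C5 measuring 1.37 Å in the reactant. At the saddle point the geometry shows N2-C5 measuring 1.76 Å at the transition state. The forecast of 1.95 Å for N2-C5 is 0.19 Å longer than the calculated value.

The new bond completes the set of lengths, with C5-H6 measuring 1.33 Å, set against C5-H6 measuring 1.11 Å in the products' complex. For the two bonds to H6 in the one picture: C6-H6 at the transition state, 1.58 Å, is longer than C5-H6, 1.33 Å.

How much bonding is left in each? Here the bond orders speak: the bond order of C6-H6 at the transition state, 0.31, is smaller than that of N2-C5, 0.60. Beside these stand a C5-H6 bond order of 0.52 at the transition state and a C6-N2 bond order of 1.32.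

Now turn each bond order into a share of its change between reactant and products. C6-H6 has made 68% of its change in bond order. For the other two, C5-H6 has made 57% of its change in bond order, and N2-C5 has made 55% of its change in bond order. At the transition state, C5-H6 and N2-C5 are about equally far along. Averaging gives you one figure for the whole ring: the three forming and breaking bonds have made 60% of their change in bond order on average at the transition state. As to where that places the saddle point, the blind forecast that the transition state would be late does not hold: the transition state is central.

The energies come next. How do the two sides compare? The calculation finds a reaction energy that comes to 39.8 kcal/mol. For the back reaction there is a reverse barrier above the products' complex that comes to 44.8 kcal/mol. And how high is the forward climb? The computed answer is a barrier of 84.6 kcal/mol above the reactant. For this height, the blind forecast of 78.0 kcal/mol for the barrier lies 6.6 kcal/mol under the calculated value.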